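The forecaster had the drawn structures, the bonds that change and the question in front of it, and it had no number of the calculation. The reaction as drawn is `C(O)[C@@H]1[C@@H](O)[C@@H](O)[C@@H](n2c3c(c(ccn3)O)/c(=N/[H])[n:4]c2)O1.C(=C)[CH2:2][Br:8]>>[C@H]1([C@@H](CO)O[C@@H]([C@@H]1O)n1c[n+:4](/c(c2c1nccc2O)=N\[H])[CH2:2]C=C)O.[Br-:8]`. As drawn, the step is a displacement of halide from an alkyl halide by a pyridine-type ring nitrogen. The substrate is the ring compound on the left, and the allyl bromide is its partner. In the substrate N4 carries no substituent, and in the allyl bromide C2 carries Br8. On the right N4 bears the allyl group and a formal positive charge, and Br8 stands alone as bromide. So N4-C2 forms and C2-Br8 breaks, and two neutral molecules give a cation and an anion.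

The forecaster reasoned that bromide would need to leave before the ion pair could stabilise itself. It expected C2-Br8 to be stretched well beyond its normal length at the saddle point. It expected N4-C2 to be somewhat longer there than a finished bond. The forecaster argued that only the attraction inside the ion pair would pay for separating the charges. It thought N4 should be unusually nucleophilic, since the glycosylated ring nitrogen and the exocyclic imine would push electron density toward it, but it was mistaken about the imine, which is joined to N4 through its carbon and withdraws electron density. It reasoned that the positive charge would be well spread out. The vinyl group should also help, by overlapping with the carbon p orbital at the reacting centre. The departing bromide might get some electrostatic support from the hydroxyl groups and the imine hydrogen of the substrate. The forecaster concluded that these aids would offset part of the cost of the charge separation.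

Now the calculation. The energies and geometries were produced by OrbMol v2 (a neural network potential). Counting starts at the complex of the two partners, in gas-phase free energy (298 K, 1 atm, low modes after Grimme), unless noted. This step comes out with a 36.7 kcal/mol barrier. The blind forecast of 21.0 kcal/mol for the barrier turned out 15.7 kcal/mol too low. The barrier is that of one initial conformer.

Next, the saddle point itself. GFN2-xTB supplied charges and Wiberg bond orders. The reacting centre shows an angle N4-C2-Br8 of 167° in the transition structure. The two changing bonds appear as N4-C2 with a bond order of 0.38 in the transition structure and C2-Br8 with a bond order of 0.44. On the charges, the substrate has given up charge at the saddle point, and the allyl bromide has taken up charge at the saddle point.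

Now the distances. The allyl bromide shows C2-Br8 at 1.97 Å at the start of the path. The same bond then appears as a C2-Br8 distance of 2.57 Å in the transition state. The guess of 2.50 Å for C2-Br8 ended up 0.07 Å too short. The new bond comes to an N4-C2 distance of 1.47 Å at the end of the path. Between the two sides, the optimised structure has N4-C2 at 1.92 Å at the saddle. The forecast of 2.08 Å for N4-C2 proved 0.16 Å too long. The potential was trained to match ωB97M-V in def2-TZVPD.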